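The bonds to be broken in `CCOC(=O)[C:2]1=[C:8](C)[CH2:5][C:1](=[O:9])[CH2:7]1>>CCOC(=O)[C:2]([C:8](C)=[CH2:5])=[CH2:7].[C-:1]#[O+:9]` are C5-C1 and C7-C1, the two ring bonds at the carbonyl carbon C1, and no new bond joins two atoms that are unbonded in the reactant. As drawn, from left to right, this step is a cheletropic loss of carbon monoxide from a cyclic ketone to a diene. The reactant `CCOC(=O)[C:2]1=[C:8](C)[CH2:5][C:1](=[O:9])[CH2:7]1` is a cyclic ketone with a five-membered ring. Its carbonyl carbon C1 carries O9 and stands between the methylene carbons C5 and C7. C5 is bonded to C8 and C7 to C2, and C2 and C8 share the carbon-carbon double bond of the ring. C8 bears a methyl group, and C2 bears an ethyl ester group through the carbonyl carbon of the ester. The product side holds two molecules. The first, `[CH2:5]=[C:8](C)[C:2](=[CH2:7])C(=O)OCC`, is an open-chain diene in which C5 and C7 are terminal methylene carbons, C5 on C8 and C7 on C2. C5-C8 rises to a double bond, C2-C7 rises to a double bond, and C8-C2 drops to a single bond. The second, `[C-:1]#[O+:9]`, is carbon monoxide, made up of C1 and O9. It is drawn with a triple bond between these two atoms, a formal negative charge on C1 and a formal positive charge on O9, whereas C1-O9 is drawn as a double bond in the ketone. The geometries come from B3LYP-D3(BJ)/def2-SVP and stay the same at both levels; electronic energies in the gas phase are used throughout; reaction energies are differences between the separate, relaxed molecules of the two sides. From B3LYP-D3(BJ)/def2-SVP to ωB97M-V/def2-TZVP this step's reaction energy goes from 35.9 kcal/mol to 30.4 kcal/mol: the reaction energy shifts by -5.5 kcal/mol. Within the class, over 454 counted steps, the median shift is -4.6 kcal/mol and eight of ten fall between -6.5 kcal/mol and -3.4 kcal/mol; this step is among those counted and lies inside that span. As to a further step of the class, the class's rule gives its reaction energy at ωB97M-V/def2-TZVP as the one at B3LYP-D3(BJ)/def2-SVP less 4.6 kcal/mol, usually to within 1.9 kcal/mol, as far as that span reaches from the median; it is the shift's spread that the margin measures: how near either level comes to the true value is another matter. For this step the rule yields 35.9 kcal/mol less 4.6 kcal/mol, that is 31.3 kcal/mol; the value computed at ωB97M-V/def2-TZVP is 30.4 kcal/mol; the difference, 0.9 kcal/mol, is inside the margin.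

How often such an estimate holds was counted on some computed cases of the class; for further cases it may hold less often.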